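`CCC[C:4]#[N+:9][N-:8]C.[CH2:5]=[O:7]`

One group changes between the two reactions: the group on C4 is a propyl group in one member and a cyano group in the other. The propyl member is drawn as `CCC[C:4]#[N+:9][N-:8]C.[CH2:5]=[O:7]>>CCC[C:4]1=[N:9][N:8](C)[CH2:5][O:7]1`, and the cyano member as `C[N-:8][N+:9]#[C:4]C#N.[CH2:5]=[O:7]>>C[N:8]1[N:9]=[C:4](C#N)[O:7][CH2:5]1`.

Each reactant is a chain of C4, N9 and N8, with the plus charge drawn on N9 and the minus charge on N8. The partner in both is `[CH2:5]=[O:7]`. Two bonds form, C4-O7 and N8-C5, and a ring of five atoms closes. As drawn, O7-C5 drops to a single bond, C4-N9 drops from a triple to a double bond, and the drawn charges are gone from the ring. The varied group sits directly on C4, an atom that gains a bond.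

What does this one change do to the barrier? And what does it do to each new bond at the transition state?

The barrier comes into view with the convention for the energies: the level is ωB97M-V/def2-TZVP//B3LYP-D3(BJ)/def2-SVP in the gas phase, the energies are given in electronic energy and a barrier is counted from the complex of the two partners, unless something else is named. In the calculation, going from the cyano member to the propyl member lowers the barrier in electronic energy above the complex of the two partners at ωB97M-V/def2-TZVP//B3LYP-D3(BJ)/def2-SVP in the gas phase by 5.1 kcal/mol, from 8.9 kcal/mol to 3.8 kcal/mol.

The group stands on C4, and the new bond at that atom is C4-O7. What length does it have in each transition state? C4-O7 at the transition state of the cyano member, 2.13 Å, is shorter than that bond at the transition state of the propyl member, 2.27 Å.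

The other new bond is N8-C5, and N8 is linked to C4 through N9. What length does this one have at the same point? N8-C5 at the transition state of the propyl member, 2.08 Å, is shorter than that bond at the transition state of the cyano member, 2.13 Å.

Now a second measure of the same two bonds, for which bond orders are Wiberg bond orders in the IAO basis, at B3LYP-D3(BJ)/def2-SVP. How far have they come? The mean share of their change in bond order that the two forming bonds have made at the transition state of the cyano member, 26%, and that at the transition state of the propyl member, 24%, are about the same. As for the place of the saddle point on the path, the transition state is early in both members.

How evenly do the two new bonds change in each member? The synchronicity at the transition state of the cyano member, 0.83, is larger than that at the transition state of the propyl member, 0.67.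

Both paths end in a neutral ring, `CCCC1=NN(C)CO1` for the propyl member and `CN1COC(C#N)=N1` for the cyano member. Where do these ends lie in energy? The reaction energy in electronic energy between the minima at the two ends of the path at ωB97M-V/def2-TZVP//B3LYP-D3(BJ)/def2-SVP in the gas phase for the propyl member, -58.9 kcal/mol, is lower than that for the cyano member, -56.7 kcal/mol.

How does the barrier go with the C4-O7 distance at the transition state in this pair?

In this pair the lower barrier in electronic energy above the complex of the two partners at ωB97M-V/def2-TZVP//B3LYP-D3(BJ)/def2-SVP in the gas phase goes with the longer C4-O7 distance at the transition state.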